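`Clc1ccccc1/[CH:9]=[CH:6]\[CH2:4][O:8][CH:7]=[CH2:3]>>Clc1ccccc1[C@H:9]([CH2:3][CH:7]=[O:8])[CH:6]=[CH2:4]`

`N#CC/[CH:9]=[CH:6]\[CH2:4][O:8][CH:7]=[CH2:3]>>N#CC[C@@H:9]([CH2:3][CH:7]=[O:8])[CH:6]=[CH2:4]`

The two reactions shown share their class: either one, taken from left to right as drawn, is a Claisen-type [3,3]-sigmatropic rearrangement of an allyl vinyl or allyl aryl ether, sulfide or amine.

The single change between the two structures is the group on C9: a 2-chlorophenyl ring in the 2-chlorophenyl member and a cyanomethyl group in the cyanomethyl member. On the left-hand side of each reaction stands an open-chain ether in which O8 links a vinyl unit, C7 and C3, to an allyl unit, C4, C6 and C9, with double bonds between C3 and C7 and between C6 and C9. On the right-hand side stands an open-chain aldehyde: C7 is the carbonyl carbon, with O8 as its oxygen, and C4 is the methylene end of a terminal alkene. The right-hand side has a new carbon-carbon bond, C3-C9, and O8-C4 is gone. C7-O8 and C4-C6 each rise to a double bond, and C3-C7 and C6-C9 each drop to a single bond. The varied group sits on C9 on both sides, on an atom whose bonds change: on the left-hand side C9 is a doubly bonded alkene carbon, and on the right-hand side it is bonded to C3, C6, a hydrogen and the group. In the 2-chlorophenyl member a ring carbon is bonded to C9, and the chlorine sits on the adjacent ring carbon. In the cyanomethyl member a methylene carbon is bonded to C9, and the cyano group sits on that methylene.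

Either member's reaction energy is a difference between the reactant and the product, each at its lowest located minimum: right-hand side less left-hand side; which member has the lower, that is the more negative, reaction energy is said only for differences above 1.0 kcal/mol; structures are not part of the comparison: reactants and products are those optimised at B3LYP-D3(BJ)/def2-SVP for both levels; gas phase and electronic energy are common to the four reaction energies. For the reaction energy at B3LYP/def2-SVP the calculation returns -11.3 kcal/mol for the 2-chlorophenyl member and -17.8 kcal/mol for the cyanomethyl member; the difference comes to 6.5 kcal/mol, and the lower value belongs to the cyanomethyl member. The reaction energies at B3LYP-D3(BJ)/def2-SVP are -13.6 kcal/mol (the 2-chlorophenyl member) and -19.4 kcal/mol (the cyanomethyl member); the cyanomethyl member's reaction energy is the lower of the two, by 5.8 kcal/mol. The difference, the cyanomethyl member's reaction energy less the 2-chlorophenyl member's, is itself a reaction energy: that of a formal exchange, the cyanomethyl member's reaction run forwards and the 2-chlorophenyl member's run backwards. From B3LYP/def2-SVP to B3LYP-D3(BJ)/def2-SVP, -2.3 kcal/mol is the shift of the 2-chlorophenyl member's reaction energy and -1.6 kcal/mol that of the cyanomethyl member's; the difference between the two changes by 0.7 kcal/mol, from -6.5 kcal/mol to -5.8 kcal/mol. In this class, where 1,479 pairs of 1,517 reactions are counted, by size, reaction energies shift by 1.5 kcal/mol in the median and differences change by 0.7 kcal/mol; eight in ten differences change by no more than 1.5 kcal/mol; for the 1,088 pairs that can be ranked at B3LYP/def2-SVP, the ranking at B3LYP-D3(BJ)/def2-SVP is the same in 931, reversed in 5 and too close to call in 152; that count includes this pair. For a pair of the class that was not counted, the difference at B3LYP-D3(BJ)/def2-SVP can be put equal to the one at B3LYP/def2-SVP, a rule that is off by 1.5 kcal/mol or less eight times out of ten; of the 1,088 ranked pairs the ranking survives in 931; one reaction energy alone shifts by 1.5 kcal/mol in the median, at least double the 0.7 kcal/mol of a difference; what is measured is the change of level, not the error of either level. Carried over unchanged, this pair's difference would be off by 0.7 kcal/mol, within the 1.5 kcal/mol allowed; the ranking is the same both times: the cyanomethyl member lies lower at B3LYP/def2-SVP and at B3LYP-D3(BJ)/def2-SVP.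

How often such an estimate holds was counted on some computed cases of the class; for further cases it may hold less often.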